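`O=c1o[cH:5][cH:1][c:8](C(F)(F)F)[cH:9]1.CS[C:6]#[CH:3]>>CS[C:6]1=[CH:3][C@H:5]2OC(=O)[C@@H:9]1[C:8](C(F)(F)F)=[CH:1]2`

`O=c1o[cH:5][cH:1][c:8](-c2ccccc2)[cH:9]1.CS[C:6]#[CH:3]>>CS[C:6]1=[CH:3][C@H:5]2OC(=O)[C@@H:9]1[C:8](c1ccccc1)=[CH:1]2`

The two reactions shown share their class: either one, taken from left to right as drawn, is a Diels-Alder reaction of a 2-pyrone with an alkyne.

The single change between the two structures is the group on C8: the trifluoromethyl member carries a trifluoromethyl group there, the phenyl member a phenyl group. On the left-hand side of each reaction stand two molecules: the pyrone carrying that group, and the alkyne, with a methylsulfanyl group on C6 and a hydrogen on C3. On the right-hand side stands one bridged bicyclic molecule that holds every atom of the two. It has two bonds that the left-hand side lacks, C9-C6 and C5-C3, in both members alike. Of the bonds already present, none is gone. C6-C3, a triple bond on the left, is a double bond on the right. C9-C8 and C1-C5 drop to single bonds, and C8-C1 rises to a double bond. The changed group sits on C8 on both sides, and C8 is itself an atom whose bonds change. On the left, C8 stands in the pyrone ring between C9 and C1; on the right, it is a carbon of the C8-C1 double bond and is singly bonded to C9. The group therefore stands next to C9, which takes a new bond, and next to C1, while C5, C6 and C3 lie further off.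

The four numbers rest on the structures optimised at B3LYP-D3(BJ)/def2-SVP, on which the harmonic frequencies are computed at the same level; which member has the lower, that is the more negative, reaction energy is said only for differences above 1.0 kcal/mol; both reaction energies are defined alike: the difference between the separate, relaxed molecules of the two sides, with the left-hand side subtracted; the reaction energies compared come from the single level B3LYP-D3(BJ)/def2-SVP, for the gas phase; free energy is meant at 298.15 K, with each molecule as an ideal gas at 1 atm; both reactions join two molecules into one; the entropy lost with the free motion of two molecules enters only the free energy, with a plus sign.

In electronic energy, -42.9 kcal/mol is computed as the reaction energy of the trifluoromethyl member, -41.8 kcal/mol as that of the phenyl member; the trifluoromethyl member's reaction energy is the lower of the two, by 1.1 kcal/mol.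

The reaction energies in free energy are -24.4 kcal/mol (the trifluoromethyl member) and -23.6 kcal/mol (the phenyl member); the two differ by 0.8 kcal/mol: too close to call.

Run the phenyl member's reaction forwards and the trifluoromethyl member's backwards, on paper: the energy of that exchange is the phenyl member's reaction energy less the trifluoromethyl member's.

On going from electronic energy to free energy the reaction energy of the trifluoromethyl member shifts by +18.5 kcal/mol, the one of the phenyl member by +18.2 kcal/mol; the difference was +1.1 kcal/mol and becomes +0.8 kcal/mol: a change of 0.3 kcal/mol.

For 533 pairs from 315 reactions of the class, the median sizes are 17.9 kcal/mol for the shift of a reaction energy and 0.6 kcal/mol for the change of a difference; in eight pairs out of ten the change stays at 1.9 kcal/mol or less; a lower member is named in electronic energy in 414 pairs; in free energy that member stays lower in 359, gives way in 2, and the call is too close in 53; this pair was itself counted.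

For one more pair from the class, the difference in free energy can be put equal to the one in electronic energy, a rule that is off by 1.9 kcal/mol or less eight times out of ten; in 359 of the 414 ranked pairs the lower member stays the same; one reaction energy alone shifts by 17.9 kcal/mol in the median, at least double the 0.6 kcal/mol of a difference; whether the harmonic treatment is right in itself, these counts do not say.

For this pair the rule is off by 0.3 kcal/mol, a miss within the 1.9 kcal/mol that covers eight pairs in ten; the trifluoromethyl member lies lower in electronic energy, while in free energy no lower member can be named.

How often such an estimate holds was counted on some computed cases of the class; for further cases it may hold less often.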